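Two bonds have to be made in `CC(=O)[CH:6]=[N+:3]=[N-:1].CS(=O)(=O)/[N:2]=[CH:9]/C>>CC(=O)[C@@H:6]1[N:3]=[N:1][N:2](S(C)(=O)=O)[C@@H:9]1C`: C6-C9 and N1-N2.

As drawn, from left to right, this step is a 1,3-dipolar cycloaddition of a diazo compound to an imine.

Which bonds give up a share of their bonding to make way for these two? C6-N3 drops to a single bond, and C9-N2 drops to a single bond. No atom leaves, and the product holds every atom of both reactants.

What does each reactant bring to the reacting atoms? On the left stands the diazo compound. Its C6 carries one hydrogen and an acetyl group and is double-bonded to N3, which has a formal positive charge; N3 is double-bonded to the terminal N1, which has a formal negative charge. On the right stands the imine. Its C9 carries one hydrogen and a methyl group, and its N2 carries a methanesulfonyl group.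

What stands on the product side? A single molecule with a five-membered ring made of C6, N3, N1, N2 and C9. The ring has one double bond, between N3 and N1, and no atom has a formal charge. C6 and C9 are both drawn as stereocentres, and N2 is bonded to N1, C9 and the sulfur of the methanesulfonyl group.

All energies are electronic energies in the gas phase; both levels are run on one set of geometries, from B3LYP-D3(BJ)/def2-SVP; a reaction energy is the difference between the separate, relaxed molecules of the two sides. From B3LYP-D3(BJ)/def2-SVP to ωB97M-V/def2-TZVP this step's reaction energy goes from -13.2 kcal/mol to -14.0 kcal/mol, a shift of -0.8 kcal/mol. In this class, with 68 steps counted, the same change of level shifts the reaction energy by -2.1 kcal/mol in the median, by -3.3 kcal/mol to -1.1 kcal/mol in eight of ten; this step is among those counted and lies over that span. For a further step of this class, the reaction energy at ωB97M-V/def2-TZVP is estimated as the one at B3LYP-D3(BJ)/def2-SVP less 2.1 kcal/mol, give or take 1.2 kcal/mol, as far as that span reaches from the median; what the margin covers is the shift's spread among the counted steps, not the error of either level. Applied to this step, the rule turns -13.2 kcal/mol into -15.3 kcal/mol (less 2.1 kcal/mol), where ωB97M-V/def2-TZVP gives -14.0 kcal/mol; 1.3 kcal/mol apart, outside the margin.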